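Which bonds have to be made and broken in `CC(=O)O[C:4]1=[CH:5][O:7][C:9]1(C)C>>CC(=O)O[C:4]([CH:5]=[O:7])=[C:9](C)C`? O7-C9 breaks, and no bond is drawn as forming between atoms that were apart. Elsewhere the drawing rearranges: C4-C9 rises to a double bond, O7-C5 rises to a double bond, and C5-C4 drops to a single bond. As drawn, from left to right, this step is a four-electron ring opening of a 2H-oxete.

The reactant carries a four-membered ring. The acetoxy group stands on C4, two methyl groups stand on C9, and C5 carries one hydrogen. In the product the ring is gone: C4 keeps the acetoxy group and holds the aldehyde carbon C5, and O7 has become the aldehyde oxygen.

What has to be known? How far does O7-C9 stretch at the saddle point? Does it come apart while the new double bonds are still unformed, or do the bonds change in concert? Where between the two ends does the saddle point lie, and how high does it stand?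

Begin with the length. The optimised reactant has an O7-C9 distance of 1.50 Å at the reactant end of the path, and the path then passes through an O7-C9 distance of 2.09 Å at the transition state. How much bonding is left across that stretched contact? The charges are IAO charges and the bond orders are of Wiberg's kind, in the IAO basis, at B3LYP-D3(BJ)/def2-SVP. The calculation finds an O7-C9 bond order of 0.42 at the transition state, and O7-C9 has made 56% of its change in bond order.

Do O7-C5, C4-C9 and C5-C4 move within the same stretch of the path? The computed structure has an O7-C5 bond order of 1.36, a C4-C9 bond order of 1.13 and a C5-C4 bond order of 1.50.

Does O7 take up electrons while it parts from C9? The charges on this atom are O7 with a charge of -0.38 e at the reactant end of the path and O7 with a charge of -0.47 e at the transition state. And the carbon on the other side of the breaking bond? Here the values are C9 with a charge of 0.25 e at the reactant end of the path and C9 with a charge of 0.26 e at the transition state.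

Where does this place the saddle point? The transition state is central, and along the path the bonds change in one stage.

How high is the climb? Energies are given in electronic energy at ωB97M-V/def2-TZVP//B3LYP-D3(BJ)/def2-SVP in the gas phase, unless something else is named, and a barrier is counted from the minimum at the reactant end of the path. The calculation gives a barrier in electronic energy above the minimum at the reactant end of the path at ωB97M-V/def2-TZVP//B3LYP-D3(BJ)/def2-SVP in the gas phase that comes to 27.1 kcal/mol. Does a surrounding medium move the barrier? Going from the gas phase to a conductor-like polarizable continuum model of acetonitrile at B3LYP-D3(BJ)/def2-SVP, in electronic energy, lowers the barrier, counted from the reactant at its lowest located minimum, by 2.0 kcal/mol.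

Where does the step end? Last comes a reaction energy in electronic energy between the minima at the two ends of the path at ωB97M-V/def2-TZVP//B3LYP-D3(BJ)/def2-SVP in the gas phase that comes to -23.8 kcal/mol.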